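What do the structures hold, before anything is claimed about them? The drawing to start from is `CC(C)(C)O[C@@H:6]([CH:4]=[CH2:5])[O:1][C:3](C(F)(F)F)=[NH:8]>>CC(C)(C)O/[CH:6]=[CH:4]/[CH2:5][NH:8][C:3](C(F)(F)F)=[O:1]`. C6 carries a tert-butoxy group and O1, and it is joined to C4, the inner carbon of a vinyl group that ends in C5. C3 is joined to O1, carries the trifluoromethyl group and has a double bond to N8, which bears one hydrogen.

As drawn, from left to right, this step is a [3,3]-sigmatropic rearrangement of an allylic imidate to an amide (the Overman type).

What must change can be read off as well: N8-C5 forms and O1-C6 breaks, while C4-C5 drops to a single bond and C6-C4 rises to a double bond. In the same step C3-O1 rises to a double bond and N8-C3 drops to a single bond. At the transition state the reacting atoms form a ring of six atoms, a chair.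

What would the two groups do to the climb? From the structures one would expect the tert-butoxy oxygen to ease it. The forecaster reasoned that positive charge would develop at C6 as O1-C6 lengthens and that the neighbouring ether oxygen would stabilize it. The forecaster thought that the trifluoromethyl group would withdraw electron density and would make O1 a better leaving group and, mistakenly, N8 a more willing nucleophile toward C5; such withdrawal in fact makes N8 less nucleophilic. On the forecaster's reasoning, both effects should lower the barrier relative to an unsubstituted allylic imidate. For the end of the step the forecaster reasoned that replacing a carbon-nitrogen double bond by the carbon-oxygen double bond of an amide would pay strongly and that the product would gain a conjugated enol ether. It thought the reactant would lose the stabilization of a carbon bearing two oxygens. On balance the step should release energy.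

Those are arguments. What has to be known is a height, and a height needs a zero. Unless something else is named, barriers are counted from the reactant at its lowest located minimum and given in electronic energy, in the gas phase, at ωB97M-V/def2-TZVP//B3LYP-D3(BJ)/def2-SVP.

So how high is it? The first answer is a barrier of 27.3 kcal/mol in electronic energy above the reactant at its lowest located minimum at ωB97M-V/def2-TZVP//B3LYP-D3(BJ)/def2-SVP in the gas phase. On the height of the climb, the blind forecast of 22.0 kcal/mol for the barrier in electronic energy above the reactant at its lowest located minimum at ωB97M-V/def2-TZVP//B3LYP-D3(BJ)/def2-SVP in the gas phase proved 5.3 kcal/mol too low.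

Is that the only number a careful reader needs? The zero-point term is the next thing to ask about, and it brings a barrier of 26.3 kcal/mol in electronic energy with zero-point energy above the reactant at its lowest located minimum at ωB97M-V/def2-TZVP//B3LYP-D3(BJ)/def2-SVP in the gas phase.

The enthalpy of activation is the difference in heat content between the saddle point and the reactant at constant pressure. Here the calculation has a barrier of 26.0 kcal/mol in enthalpy above the reactant at its lowest located minimum at ωB97M-V/def2-TZVP//B3LYP-D3(BJ)/def2-SVP in the gas phase. At B3LYP-D3(BJ)/def2-SVP in the gas phase, enthalpy in place of electronic energy lowers the barrier, counted from the reactant at its lowest located minimum, by 1.3 kcal/mol.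

What about free energy? The harmonic treatment returns a barrier of 27.3 kcal/mol in free energy (harmonic, 1 atm) above the reactant at its lowest located minimum at ωB97M-V/def2-TZVP//B3LYP-D3(BJ)/def2-SVP in the gas phase. At B3LYP-D3(BJ)/def2-SVP in the gas phase, free energy (harmonic, 1 atm) in place of electronic energy moves the barrier, counted from the reactant at its lowest located minimum, by 0.0 kcal/mol: the two values count as about the same.

And the low modes? Their treatment yields a barrier of 26.8 kcal/mol in free energy (low modes after Grimme, 1 atm) above the reactant at its lowest located minimum at ωB97M-V/def2-TZVP//B3LYP-D3(BJ)/def2-SVP in the gas phase.

What remains is the standard state, and there the calculation arrives at a barrier of 26.8 kcal/mol in free energy (low modes after Grimme, 1 M) above the reactant at its lowest located minimum at ωB97M-V/def2-TZVP//B3LYP-D3(BJ)/def2-SVP in the gas phase.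

Where does the step lead? The path ends with a reaction energy that comes to -22.1 kcal/mol in electronic energy between the minima at the two ends of the path at ωB97M-V/def2-TZVP//B3LYP-D3(BJ)/def2-SVP in the gas phase. It also carries a reaction energy that comes to -24.8 kcal/mol in electronic energy between the minima at the two ends of the path at B3LYP-D3(BJ)/def2-SVP in the gas phase. The step has a reaction energy that comes to -14.9 kcal/mol in electronic energy between the reactant and the product, each at its lowest located minimum at ωB97M-V/def2-TZVP//B3LYP-D3(BJ)/def2-SVP in the gas phase. The blind forecast of -21.0 kcal/mol for the reaction energy in electronic energy between the reactant and the product, each at its lowest located minimum at ωB97M-V/def2-TZVP//B3LYP-D3(BJ)/def2-SVP in the gas phase proved 6.1 kcal/mol too low.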